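In `CC[C:2]#[N+:5][CH2-:7].COC[N:3]=[CH2:8]>>CC[C:2]1=[N:5][CH2:7][N:3](COC)[CH2:8]1`, the bonds to be made are C2-C8 and C7-N3, and no bond has to be broken outright. The step drawn here, read from left to right, is a 1,3-dipolar cycloaddition of a nitrile ylide to an imine. Two molecules stand on the left. The ylide, `[CH2-:7][N+:5]#[C:2]CC`, is a chain of C2, N5 and C7: C2 carries an ethyl group and is drawn with a triple bond to N5, N5 bears the formal positive charge, and C7 is a methylene end with the formal negative charge. The imine, `[CH2:8]=[N:3]COC`, has its double bond between N3 and C8; C8 is a methylene end with two hydrogens, and N3 carries a methoxymethyl group. One molecule stands on the right, `CC[C:2]1=[N:5][CH2:7][N:3](COC)[CH2:8]1`, a five-membered ring of three carbon atoms and two nitrogen atoms. In it, the new bond C2-C8 joins the ethyl-bearing carbon to the former imine carbon, and C2 has a double bond to N5. The new bond C7-N3 places C7 between the two nitrogen atoms. C8-N3 drops to a single bond, and N3 is bonded to C7, C8 and the methoxymethyl group. The product carries no formal charge on any atom.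

Both levels are run on one set of geometries, from B3LYP-D3(BJ)/def2-SVP; the energies are electronic, in the gas phase; by reaction energy is meant the difference between the separate, relaxed molecules of the two sides. The reaction energy of this step is -66.2 kcal/mol at B3LYP-D3(BJ)/def2-SVP, -71.5 kcal/mol at ωB97M-V/def2-TZVP, a shift of -5.3 kcal/mol. In this class, with 45 steps counted, the median shift is -4.8 kcal/mol and eight of ten fall between -5.6 kcal/mol and -3.9 kcal/mol; this step, one of those counted, lies inside that span. As to a further step of the class, take 4.8 kcal/mol off its reaction energy at B3LYP-D3(BJ)/def2-SVP to estimate the one at ωB97M-V/def2-TZVP, usually to within 0.9 kcal/mol, that span's farthest reach from its median; the margin is on the shift between the two levels alone, not on how accurate either level is. Worked on this step, -66.2 kcal/mol less 4.8 kcal/mol makes -71.0 kcal/mol; at ωB97M-V/def2-TZVP the calculation gives -71.5 kcal/mol; the difference, 0.5 kcal/mol, is inside the margin.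

How often such an estimate holds was counted on some computed cases of the class; for further cases it may hold less often.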